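`[H]/N=C\[C:4](O)=[C:6](\[CH:3]=C)[NH2:2]>>[H]/N=C\[C:4](O)([CH:3]=C)[C-:6]=[NH2+:2]` Which carbon of the enamine double bond, the one with the amino group or the one with the hydroxyl group, changes its charge toward negative the most on the way to the transition state?

As drawn, the reactant `[H]/N=C\[C:4](O)=[C:6](\[CH:3]=C)[NH2:2]` is an enol and an enamine in one, with an imine arm on the hydroxyl carbon and a vinyl group on the amino carbon. The vinyl group walks over to the neighbouring carbon: C4-C3 forms and C6-C3 breaks. The product `[H]/N=C\[C:4](O)([CH:3]=C)[C-:6]=[NH2+:2]` is drawn with a carbanion next to an iminium nitrogen.

In e, and in the order reactant end of the path, transition state, product end, the labelled atoms bear these IAO charges, at B3LYP-D3(BJ)/def2-SVP: N2 -0.49, -0.45, -0.32; C6 0.05, -0.16, -0.15; C3 -0.14, -0.11, -0.15; C4 0.12, 0.22, 0.17. For the carbon that bears the amino group and gives up the vinyl group, the largest shift toward negative charge among the labelled atoms on the way to the transition state is C6's: 0.21 e. At its neighbour, the carbon that holds the hydroxyl group and the imine arm and receives the vinyl group, on the way to the transition state C4 has become more positive by 0.10 e: the largest such shift among the labelled atoms. By the transition state the larger part of the shift in charge on the labelled atoms has taken place.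

Again reactant end, transition state, product end of the path: the Wiberg orders (IAO basis, at B3LYP-D3(BJ)/def2-SVP) of the bonds that change: C4-C3 0.01, 0.52, 0.96; C6-C3 1.09, 0.66, 0.03; C6-N2 1.12, 1.25, 1.67; C4-C6 1.55, 1.20, 1.01. Over the bonds that form or break (C4-C3 and C6-C3), and not over those that only change their order, the synchronicity at the transition state comes to 0.85; at 1 all of them would have gone through the same share of their change in bond order. The Wiberg orders of an atom's own changing bonds, summed at the reactant end of the path, then at the transition state, then at the product end: C6 (C6-C3, C6-N2 and C4-C6): 3.76, 3.11, 2.71, with a value at the transition state that is neither its lowest nor its highest by as much as 0.10; C4 (C4-C3 and C4-C6): 1.56, 1.72, 1.97, with a value at the transition state that is neither its lowest nor its highest by as much as 0.10.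

For the vinyl carbon C3 to cross from one carbon of the old double bond to the other, the calculation finds a 67.5 kcal/mol barrier in electronic energy above the minimum at the reactant end of the path at ωB97M-V/def2-TZVP//B3LYP-D3(BJ)/def2-SVP in the gas phase.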